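In `CC(C)OC(C)(C)[CH:9]=[O+:7][BH3-:5]>>CC(C)OC(C)(C)[CH2:9][O:7][BH2:5]`, the carbonyl carbon C9 carries one hydrogen and a quaternary carbon. That quaternary carbon bears two methyl groups and an isopropoxy group, and the ether oxygen of this group stands two bonds from C9. On the other side of the carbonyl group, O7 is joined to C9 by a double bond and to boron B5 by a single bond, and it bears the formal positive charge. B5 bears the formal negative charge and three hydrogens, one of which is H5. The molecule is the adduct of borane with an aldehyde, bound through the carbonyl oxygen. In the single step drawn, H5 travels from boron to the carbonyl carbon: the B5-H5 bond breaks, the H5-C9 bond forms, and C9-O7 drops to a single bond. The product carries no formal charges: C9 is now a methylene carbon holding the former H5 beside its original hydrogen, O7 is a neutral oxygen between C9 and B5, and B5 is left with two hydrogens.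

44 reactions that we have computed ourselves make up a card (the numbers of one class's reactions, counted together) of this reaction's class: each is, as drawn, a hydride shift from boron to carbon in the Lewis adduct of a borane and a carbonyl compound; these reactions all start from the adduct of formaldehyde, an aldehyde whose formyl group stands on a saturated carbon, methyl glyoxylate, or a ketone, and borane or dimethylborane, and have their barrier counted from that adduct, not from the free reactants. Energies are electronic energies at ωB97M-V/def2-TZVP//B3LYP-D3(BJ)/def2-SVP in the gas phase; a barrier counts from the minimum at the reactant end of the path. Half of the card's barriers lie under 13.2 kcal/mol, half over it; the middle eight tenths reach from 11.0 kcal/mol to 14.8 kcal/mol. With each member left out in turn, the median of the others misses its barrier by 1.1 kcal/mol on the mean and comes within two kcal/mol for 82% of them. Made without this reaction, the estimate is 13.2 kcal/mol. Computed for this reaction itself, the barrier is 13.2 kcal/mol. Against the card's middle eight tenths this barrier lies inside the span. Estimate and calculation agree to the tenth, where the card's mean error is 1.1 kcal/mol. At the saddle point, H5-C9: between 1.95 Å and 2.12 Å in eight of ten of the card's reactions, 2.06 Å by the card's estimate, 2.07 Å in the calculation; B5-H5: between 1.24 Å and 1.26 Å in eight of ten of the card's reactions, 1.24 Å by the card's estimate, 1.25 Å in the calculation.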